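Two bonds have to be made in `O=C1CC[N+:2](=[CH2:8])[N-:5]1.C[C:1]#[C:3]C(F)F>>C[C:1]1=[C:3](C(F)F)[N:5]2C(=O)CC[N:2]2[CH2:8]1`: C8-C1 and N5-C3. C8-N2 drops to a single bond, and C1-C3 drops to a double bond; no pair of atoms comes apart. C1 carries the methyl group and C3 the difluoromethyl group. N2 and N5 stay bonded to each other, so the two new bonds close a five-membered ring of N2, C8, C1, C3 and N5, next to the ring that holds the carbonyl group. The positive charge on N2 and the negative charge on N5 are gone in the product.

As drawn, from left to right, this step is a 1,3-dipolar cycloaddition of an azomethine imine to an alkyne.

The saddle point of this step and the minima on both sides of it were optimised at B3LYP-D3(BJ)/def2-SVP, and each further level here is a single point on those geometries. Two questions are open: how high is the barrier at the level of the optimisation, and how far does the number differ from one level to the next?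

The setting, unless another is named: electronic energy, B3LYP-D3(BJ)/def2-SVP, the gas phase, with a barrier measured from the complex of the two partners. The calculation finds a barrier of 14.6 kcal/mol above the complex of the two partners, in electronic energy at B3LYP-D3(BJ)/def2-SVP in the gas phase. What of the product side? Here the path ends with a reaction energy that comes to -51.2 kcal/mol between the minima at the two ends of the path, in electronic energy at B3LYP-D3(BJ)/def2-SVP in the gas phase.

Keep the basis set and change the level: what does B3LYP/def2-SVP make of the same structures? On those geometries the calculation yields a barrier of 17.1 kcal/mol above the complex of the two partners, in electronic energy at B3LYP/def2-SVP//B3LYP-D3(BJ)/def2-SVP in the gas phase. For the two minima it yields a reaction energy that comes to -49.3 kcal/mol between the minima at the two ends of the path, in electronic energy at B3LYP/def2-SVP//B3LYP-D3(BJ)/def2-SVP in the gas phase. With B3LYP-D3(BJ)/def2-SVP as the reference, B3LYP/def2-SVP//B3LYP-D3(BJ)/def2-SVP gives a barrier, counted from the complex of the two partners, that is 2.5 kcal/mol higher, in electronic energy in the gas phase.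

The same basis set appears once again, so what does PBE0-D3(BJ)/def2-SVP give? On the same geometries it comes out with a barrier of 12.5 kcal/mol above the complex of the two partners, in electronic energy at PBE0-D3(BJ)/def2-SVP//B3LYP-D3(BJ)/def2-SVP in the gas phase. The two ends of the path then stand apart by a reaction energy that comes to -61.1 kcal/mol between the minima at the two ends of the path, in electronic energy at PBE0-D3(BJ)/def2-SVP//B3LYP-D3(BJ)/def2-SVP in the gas phase. With B3LYP-D3(BJ)/def2-SVP as the reference, PBE0-D3(BJ)/def2-SVP//B3LYP-D3(BJ)/def2-SVP gives a barrier, counted from the complex of the two partners, that is 2.1 kcal/mol lower, in electronic energy in the gas phase.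

Now the basis set changes: what does B3LYP-D3(BJ)/def2-TZVP give? The saddle point now carries a barrier of 16.3 kcal/mol above the complex of the two partners, in electronic energy at B3LYP-D3(BJ)/def2-TZVP//B3LYP-D3(BJ)/def2-SVP in the gas phase. The minima carry a reaction energy that comes to -43.7 kcal/mol between the minima at the two ends of the path, in electronic energy at B3LYP-D3(BJ)/def2-TZVP//B3LYP-D3(BJ)/def2-SVP in the gas phase. With B3LYP-D3(BJ)/def2-SVP as the reference, B3LYP-D3(BJ)/def2-TZVP//B3LYP-D3(BJ)/def2-SVP gives a barrier, counted from the complex of the two partners, that is 1.7 kcal/mol higher, in electronic energy in the gas phase.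

Two further levels share that basis set. What does M06-2X/def2-TZVP give? Its answer for the saddle point is a barrier of 18.1 kcal/mol above the complex of the two partners, in electronic energy at M06-2X/def2-TZVP//B3LYP-D3(BJ)/def2-SVP in the gas phase. Its answer for the minima is a reaction energy that comes to -46.8 kcal/mol between the minima at the two ends of the path, in electronic energy at M06-2X/def2-TZVP//B3LYP-D3(BJ)/def2-SVP in the gas phase. With B3LYP-D3(BJ)/def2-SVP as the reference, M06-2X/def2-TZVP//B3LYP-D3(BJ)/def2-SVP gives a barrier, counted from the complex of the two partners, that is 3.5 kcal/mol higher, in electronic energy in the gas phase.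

That leaves one question: what does ωB97X-D/def2-TZVP give? On the same geometries the calculation comes to a barrier of 18.3 kcal/mol above the complex of the two partners, in electronic energy at ωB97X-D/def2-TZVP//B3LYP-D3(BJ)/def2-SVP in the gas phase. On the minima it comes to a reaction energy that comes to -51.0 kcal/mol between the minima at the two ends of the path, in electronic energy at ωB97X-D/def2-TZVP//B3LYP-D3(BJ)/def2-SVP in the gas phase. With B3LYP-D3(BJ)/def2-SVP as the reference, ωB97X-D/def2-TZVP//B3LYP-D3(BJ)/def2-SVP gives a barrier, counted from the complex of the two partners, that is 3.7 kcal/mol higher, in electronic energy in the gas phase.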